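I start with what is drawn in `N#Cc1[c:4]([O:9][CH2:6][CH:11]=[CH2:3])[cH:7][cH:10][cH:2][cH:12]1`. A benzene ring carries a cyano group, and next to it sits C4, which holds the ether oxygen O9. O9 is tied to the methylene C6, C6 to C11, and C11 to the terminal methylene C3. On the other side of C4 stands C7, a ring carbon with one hydrogen. The cyano group occupies the other neighbour of C4, so C7 is the open position.

Now the product, `N#CC1=[CH:12][CH:2]=[CH:10][C@@H:7]([CH2:3][CH:11]=[CH2:6])[C:4]1=[O:9]`. C7 has become a saturated carbon and carries the allyl chain through C3. So C7-C3 forms. O9-C6 breaks. C4-O9 rises to a double bond, a ketone. C6-C11 rises to a double bond. C11-C3 drops to a single bond. The allyl group arrives turned end for end. I commit to that.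

I count the atoms that take part at the saddle point: C4, O9, C6, C11, C3, C7. They form a ring of six, and the calculation has it as a chair. The bonds C7-C10, C10-C2 and C2-C12 lie in the carbocycle, outside that ring.

How high is the barrier? What does the reaction energy come to? And how does the number differ from level to level, with the geometries kept?

I fix the convention: what follows is electronic energy at B3LYP-D3(BJ)/def2-SVP in the gas phase wherever nothing else is named, with each barrier counted from the reactant at its lowest located minimum. The geometry's own level yields a barrier in electronic energy above the reactant at its lowest located minimum at B3LYP-D3(BJ)/def2-SVP in the gas phase that comes to 33.8 kcal/mol. For the step as a whole I note a reaction energy in electronic energy between the separate, relaxed molecules of the two sides at B3LYP-D3(BJ)/def2-SVP in the gas phase that comes to 12.6 kcal/mol.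

Next, the other levels, name by name. The other basis set comes up: in electronic energy in the gas phase, the change from B3LYP-D3(BJ)/def2-SVP to B3LYP-D3(BJ)/6-31G(d)//B3LYP-D3(BJ)/def2-SVP lowers the barrier, counted from the reactant at its lowest located minimum, by 2.3 kcal/mol. The result is a barrier in electronic energy above the reactant at its lowest located minimum at B3LYP-D3(BJ)/6-31G(d)//B3LYP-D3(BJ)/def2-SVP in the gas phase that comes to 31.5 kcal/mol.

Then the next name: in electronic energy in the gas phase, the change from B3LYP-D3(BJ)/def2-SVP to M06-2X/6-311+G(d,p)//B3LYP-D3(BJ)/def2-SVP raises the barrier, counted from the reactant at its lowest located minimum, by 5.7 kcal/mol. I write down a barrier in electronic energy above the reactant at its lowest located minimum at M06-2X/6-311+G(d,p)//B3LYP-D3(BJ)/def2-SVP in the gas phase that comes to 39.5 kcal/mol. Its companion is a reaction energy in electronic energy between the separate, relaxed molecules of the two sides at M06-2X/6-311+G(d,p)//B3LYP-D3(BJ)/def2-SVP in the gas phase that comes to 12.7 kcal/mol.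

On to the next pair. In electronic energy in the gas phase, the change from B3LYP-D3(BJ)/def2-SVP to ωB97X-D/def2-SVP//B3LYP-D3(BJ)/def2-SVP raises the barrier, counted from the reactant at its lowest located minimum, by 7.7 kcal/mol. In electronic energy in the gas phase, the change from B3LYP-D3(BJ)/def2-SVP to ωB97X-D/6-311+G(d,p)//B3LYP-D3(BJ)/def2-SVP raises the barrier, counted from the reactant at its lowest located minimum, by 4.4 kcal/mol.

One level remains: in electronic energy in the gas phase, the change from B3LYP-D3(BJ)/def2-SVP to ωB97M-V/def2-TZVP//B3LYP-D3(BJ)/def2-SVP raises the barrier, counted from the reactant at its lowest located minimum, by 6.2 kcal/mol. Here I get a barrier in electronic energy above the reactant at its lowest located minimum at ωB97M-V/def2-TZVP//B3LYP-D3(BJ)/def2-SVP in the gas phase that comes to 40.0 kcal/mol.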